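`C1CCC([c:9]2[n:10][n:4][cH:11][n:8][n:7]2)C1.CO[C:6]#[CH:1]`

I start with what is drawn. C9 carries a cyclopentyl group. C11 carries only a hydrogen. On the other partner, C6 carries a methoxy group and C1 a hydrogen. C6 and C1 are the two carbons of the triple bond. C9 and C11 are separated by two nitrogens on either side of the six-membered ring.

I write the step down: `C1CCC([c:9]2[n:10][n:4][cH:11][n:8][n:7]2)C1.CO[C:6]#[CH:1]>>CO[C:6]1=[CH:1][C@H:11]2[N:4]=[N:10][C@:9]1(C1CCCC1)[N:7]=[N:8]2`.

As drawn, from left to right, this step is a Diels-Alder reaction of an azine with an alkyne.

Two bonds form: C11-C1 and C9-C6. In the product N4-N10 and N8-N7 are drawn as double bonds, and C1-C6 is drawn as a double bond.

I take the forecaster's reasoning next. The forecaster reasoned that both new bonds would form in one passage over a single transition state. It expected no intermediate on the way. The forecaster reasoned that the methoxy group on C6 would push electron density onto C1. It reasoned that C11 would be the more electrophilic carbon because it carries only a hydrogen. The forecaster concluded that C11-C1 would change before C9-C6. The forecaster expected an early transition state because charge transfer from the alkyne to the ring would dominate. It thought that two new sigma bonds would release enough energy to keep the saddle near the reactant complex. The forecaster assumed that the methoxy group would compensate for the lower reactivity of an alkyne. The forecaster inferred a figure for the barrier from that.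

Now I walk the path. I need my yardstick in place. What follows is electronic energy at B3LYP-D3(BJ)/def2-SVP in the gas phase, with each barrier counted from the complex of the two partners, wherever nothing else is named. By bond order is meant the Wiberg bond order in the IAO basis.

I look at C11 and C1, then C9 and C6. The point at 2% of the stretch of the path in which the bonds change has an electronic energy at B3LYP-D3(BJ)/def2-SVP in the gas phase of 12.8 kcal/mol above the complex of the two partners, with 2.55 Å for C11-C1 (bond order 0.06), 2.65 Å for C9-C6 (0.05).

Where does the transition state lie? The transition state comes at 39% of the stretch of the path in which the bonds change.

I read the same atoms there. The point at 39% of the stretch of the path in which the bonds change has an electronic energy at B3LYP-D3(BJ)/def2-SVP in the gas phase of 21.6 kcal/mol above the complex of the two partners, with 2.13 Å for C11-C1 (bond order 0.34), 2.30 Å for C9-C6 (0.25).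

How high is the climb? The calculation gives a barrier of 24.1 kcal/mol in electronic energy above the complex of the two partners at ωB97M-V/def2-TZVP//B3LYP-D3(BJ)/def2-SVP in the gas phase. Beside it stands a barrier of 21.6 kcal/mol in electronic energy above the complex of the two partners at B3LYP-D3(BJ)/def2-SVP in the gas phase. The blind forecast of 17.0 kcal/mol for the barrier in electronic energy above the complex of the two partners at B3LYP-D3(BJ)/def2-SVP in the gas phase was 4.6 kcal/mol too low.

I turn to the position of the saddle. The blind forecast that the transition state would be early holds: the two forming bonds have made 29% of their change in bond order at the transition state, on average: by that measure (under 40% early, over 60% late) it is early; where it lies on the way, in per cent of the stretch, is another measure.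

Now the sequence. The blind forecast that C11-C1 would change before C9-C6 along the path has the numbers leaning in its favour: they put C11-C1 ahead at the transition state, though not by enough on every measure for a firm call.

The shape of the path comes next: the forecast that the path would run in one stage holds: along the path the bonds change in one stage.

At 39% of the stretch of the path in which the bonds change, the path is not yet at its end: the energy there lies 61.9 kcal/mol above the minimum at the product end of the path. The step carries a reaction energy of -40.3 kcal/mol in electronic energy between the minima at the two ends of the path at B3LYP-D3(BJ)/def2-SVP in the gas phase.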